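`C[c:4]1[n:2][n:1][n:9](-c2cccc(-c3cccc(Cl)c3)c2)[n:6]1`

Read from the drawing, a methyl group sits on C4 and a substituted benzene ring on N9, in the reaction `C[c:4]1[n:2][n:1][n:9](-c2cccc(-c3cccc(Cl)c3)c2)[n:6]1>>C[C:4]#[N+:6][N-:9]c1cccc(-c2cccc(Cl)c2)c1.[N:2]#[N:1]`. The step drawn here, read from left to right, is a loss of dinitrogen from a 2-substituted tetrazole to a nitrile imine.

The reactant `C[c:4]1[n:2][n:1][n:9](-c2cccc(-c3cccc(Cl)c3)c2)[n:6]1` contains a five-membered ring of one carbon and four nitrogen atoms, and it carries no formal charge as drawn. Within that ring, C4 is bonded to N2 and N6, and N9 is bonded to N1 and N6, which places N6 between the carbon and the substituted nitrogen. N1, N2 and N6 bear no substituent. The benzene ring on N9 carries a second benzene ring meta to that nitrogen, and the second ring has a chlorine atom meta to the bond that links the two rings.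

Two molecules stand on the product side. One is dinitrogen, `[N:2]#[N:1]`, in which N1 and N2 are joined by a triple bond. The other is the nitrile imine `C[C:4]#[N+:6][N-:9]c1cccc(-c2cccc(Cl)c2)c1`, an open chain of C4, N6 and N9, in that order, with a triple bond between C4 and N6, a formal positive charge on N6 and a formal negative charge on N9. Two bonds break, C4-N2 and N9-N1, and both are ring bonds. With both gone, the ring is open. C4, bonded to three atoms in the reactant, is bonded to two in the nitrile imine, and the same count applies to N9. The drawing shows no new bond between atoms that were apart in the reactant.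

One set of geometries, optimised at B3LYP-D3(BJ)/def2-SVP, serves both levels; the energies are electronic, in the gas phase; by reaction energy is meant the difference between the separate, relaxed molecules of the two sides. From B3LYP-D3(BJ)/def2-SVP to B3LYP-D3(BJ)/def2-TZVP this step's reaction energy goes from 21.3 kcal/mol to 14.8 kcal/mol: the reaction energy shifts by -6.5 kcal/mol. Among the 274 steps counted for this class, the shift has a median of -7.1 kcal/mol, eight of ten from -7.6 kcal/mol to -6.4 kcal/mol; this step, one of those counted, lies inside that span. For a further step of this class, its reaction energy at B3LYP-D3(BJ)/def2-SVP less 7.1 kcal/mol stands for the one at B3LYP-D3(BJ)/def2-TZVP, allowing 0.7 kcal/mol, that span's farthest reach from its median; what the margin covers is the shift's spread among the counted steps, not the error of either level. On this step: 21.3 kcal/mol less 7.1 kcal/mol gives 14.2 kcal/mol, against 14.8 kcal/mol at B3LYP-D3(BJ)/def2-TZVP; 0.6 kcal/mol apart, inside the margin.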